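Question: for the addition `C[CH:8]=[N+:7]=[N-:9].COC[CH:1]=[CH2:6]>>COC[C@H:1]1[N:9]=[N:7][C@H:8](C)[CH2:6]1`, what did a reader of the bare structures foresee for the barrier, for the lengths of the two forming bonds and for the position of the transition state, and what does the calculation give on each point?

The forecaster thought at once of a thermal cycloaddition. It pictured the diazo unit adding across the double bond of the allyl ether through one transition state in which both new bonds are made. The forecaster reasoned that the diazo carbon C8 is the nucleophilic end of its molecule, and it thought that the methyl group on C8 would raise the filled orbital somewhat. The alkene was thought to be essentially unactivated, since in the forecaster's view the methoxymethyl group on C1 would pull only weakly and would not conjugate. The forecaster concluded that the barrier should lie close to that of a plain diazoalkane adding to a simple olefin.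

On the geometry, the forecaster argued that the carbon-carbon contact C8-C6 should be the stronger of the two interactions. It therefore expected C8-C6 to be the shorter of the forming distances and N9-C1 the longer one. The forecaster reasoned that the substituent on C1 would lengthen N9-C1 further. On the position of the transition state, the forecaster judged that the reaction should release much energy, since two pi bonds would be traded for two sigma bonds. It inferred that the transition state should lie on the reactant side, and that both forming bonds would still be long there.

Now the answer from the calculation, beginning with the structures. In the naming used below, partner A is `C[CH:8]=[N+:7]=[N-:9]`, which bears N7, C8 and N9, and partner B is `[CH2:6]=[CH:1]COC`, which bears C1 and C6. As drawn, C8-C6 forms and N9-C1 forms, and C6-C1 and C8-N7 each drop to a single bond. The product is `COC[C@@H:1]1[CH2:6][C@@H:8](C)[N:7]=[N:9]1`, a ring that holds two adjacent nitrogen atoms joined by a double bond. At the saddle point the reacting atoms C1, C6, C8, N7 and N9 make up a ring of five atoms, and the path runs in one stage.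

The geometry comes next. The optimised saddle point has a C8-C6 distance of 2.23 Å at the transition state, against a C8-C6 distance of 1.54 Å at the product end of the path. On this carbon-carbon contact, the blind forecast of 2.20 Å for C8-C6 at the transition state came out 0.03 Å too short, which counts as a hit. The other contact shows an N9-C1 distance of 2.33 Å, and the finished ring has an N9-C1 distance of 1.49 Å at the product end of the path. The blind forecast of 2.50 Å for N9-C1 at the transition state came out 0.17 Å too long.

How far have the bonds come at that point? A word on the measures is needed here: the bond orders are of Wiberg's kind, in the IAO basis and the charges are IAO charges, at B3LYP-D3(BJ)/def2-SVP. By these measures C8-C6 has made 35% of its change in bond order at the transition state, and N9-C1 has made 27% of its change in bond order. The bonds that are already present in the two molecules can be read in the same way: the saddle point carries a bond order of 1.60 for C6-C1, a bond order of 1.28 for C8-N7 and a bond order of 2.28 for N7-N9. For the pair of new bonds, on average the two forming bonds stand at 31% of their change in bond order. As to where the saddle point lies along the path, the blind forecast that the transition state would be early holds: the transition state is early.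

The energies remain, and their convention has to be fixed: what follows is electronic energy with zero-point energy at ωB97M-V/def2-TZVP on geometries from B3LYP-D3(BJ)/def2-SVP in the gas phase wherever nothing else is named, with each barrier counted from the separated molecules. The two ends of the path are separated by a reaction energy of -39.0 kcal/mol in electronic energy with zero-point energy between the separate, relaxed molecules of the two sides at ωB97M-V/def2-TZVP//B3LYP-D3(BJ)/def2-SVP in the gas phase. The climb can be taken apart into what each molecule pays and what the pair gets back. Bending the diazo compound takes 17.2 kcal/mol of electronic energy to distort partner A into its transition-state shape at B3LYP-D3(BJ)/def2-SVP in the gas phase. The alkene needs 6.4 kcal/mol of electronic energy to distort partner B into its transition-state shape at B3LYP-D3(BJ)/def2-SVP in the gas phase. Against these two costs stands an electronic interaction energy of -13.8 kcal/mol between the two distorted partners at the transition state at B3LYP-D3(BJ)/def2-SVP in the gas phase. The functional used for the geometry gives an 11.7 kcal/mol barrier in electronic energy with zero-point energy above the separated molecules at B3LYP-D3(BJ)/def2-SVP in the gas phase. The level that the question asks about yields a 15.1 kcal/mol barrier in electronic energy with zero-point energy above the separated molecules at ωB97M-V/def2-TZVP//B3LYP-D3(BJ)/def2-SVP in the gas phase. Regarding the height of this climb, the blind forecast of 20.0 kcal/mol for the barrier in electronic energy with zero-point energy above the separated molecules at ωB97M-V/def2-TZVP//B3LYP-D3(BJ)/def2-SVP in the gas phase came out 4.9 kcal/mol too high.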